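On the alkene `CC(C)[C:6]1=[CH:3]CCC1`, C6 bears an isopropyl group and a ring carbon, while C3 bears one hydrogen and a ring carbon; both belong to a five-membered ring. In `[CH:8]#[N+:9][CH2-:4]`, N9 stands between C8, which carries one hydrogen, and C4, a methylene end; N9 has a formal positive charge and C4 a formal negative one. The reaction as drawn is `[CH:8]#[N+:9][CH2-:4].CC(C)[C:6]1=[CH:3]CCC1>>CC(C)[C@@:6]12CCC[C@@H:3]1[CH:8]=[N:9][CH2:4]2`. As drawn, from left to right, this step is a 1,3-dipolar cycloaddition of a nitrile ylide to an alkene. Two bonds form, C8-C3 and C4-C6, while C3-C6 drops to a single bond and C8-N9 goes from a triple to a double bond. The product `CC(C)[C@@:6]12CCC[C@@H:3]1[CH:8]=[N:9][CH2:4]2` is neutral as drawn, with a new five-membered ring that holds N9 and shares C3-C6 with the old one. C6 ends up with four carbon neighbours, the isopropyl group among them.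

From these structures one would expect the height of the barrier to depend on the alkene. The forecaster reasoned that neither C3 nor C6 carried an accepting group that could lower the alkene's empty orbital. The forecaster argued that C4 had to bond at C6 beside the branched isopropyl group, which would burden the forming bond. It judged that C8 landing on C3 was the electronically less favourable orientation. It expected a barrier clearly above that of a terminal alkene lacking such a group. The forecaster expected a large release of energy because a weak carbon-carbon pi bond and the ylide would give way to two new carbon-carbon sigma bonds and a carbon-nitrogen double bond. It expected the loss of substitution at the alkene to temper that release somewhat.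

How high is the saddle point? The setting, unless another is named: electronic energy, ωB97M-V/def2-TZVP//B3LYP-D3(BJ)/def2-SVP, the gas phase, with a barrier measured from the separated molecules. The calculation finds a barrier that comes to 11.1 kcal/mol in electronic energy above the separated molecules at ωB97M-V/def2-TZVP//B3LYP-D3(BJ)/def2-SVP in the gas phase. The blind forecast of 16.0 kcal/mol for the barrier in electronic energy above the separated molecules at ωB97M-V/def2-TZVP//B3LYP-D3(BJ)/def2-SVP in the gas phase turned out 4.9 kcal/mol too high.

The same structures can be taken to other levels. One set of structures, the saddle point and the minima on both sides as optimised at B3LYP-D3(BJ)/def2-SVP, gives a barrier in electronic energy above the separated molecules in the gas phase of 8.0 kcal/mol at B3LYP-D3(BJ)/def2-SVP, 6.6 kcal/mol at B3LYP-D3(BJ)/6-31G(d), 10.2 kcal/mol at B3LYP-D3(BJ)/def2-TZVP, 10.7 kcal/mol at ωB97X-D/6-311+G(d,p) and 11.1 kcal/mol at ωB97M-V/def2-TZVP. Set against the geometry's own level, going from B3LYP-D3(BJ)/def2-SVP to B3LYP-D3(BJ)/6-31G(d)//B3LYP-D3(BJ)/def2-SVP, in electronic energy in the gas phase, lowers the barrier, counted from the separated molecules, by 1.4 kcal/mol. In the same comparison, going from B3LYP-D3(BJ)/def2-SVP to B3LYP-D3(BJ)/def2-TZVP//B3LYP-D3(BJ)/def2-SVP, in electronic energy in the gas phase, raises the barrier, counted from the separated molecules, by 2.2 kcal/mol. With the functional changed as well, going from B3LYP-D3(BJ)/def2-SVP to ωB97X-D/6-311+G(d,p)//B3LYP-D3(BJ)/def2-SVP, in electronic energy in the gas phase, raises the barrier, counted from the separated molecules, by 2.7 kcal/mol.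

Where the step leads is the remaining question. The path spans a reaction energy that comes to -72.2 kcal/mol in electronic energy between the minima at the two ends of the path at ωB97M-V/def2-TZVP//B3LYP-D3(BJ)/def2-SVP in the gas phase. The geometry's own level gives a reaction energy that comes to -64.2 kcal/mol in electronic energy between the minima at the two ends of the path at B3LYP-D3(BJ)/def2-SVP in the gas phase. The separate molecules show a reaction energy that comes to -75.8 kcal/mol in electronic energy between the separate, relaxed molecules of the two sides at ωB97M-V/def2-TZVP//B3LYP-D3(BJ)/def2-SVP in the gas phase. On the reaction energy, the blind forecast of -58.0 kcal/mol for the reaction energy in electronic energy between the separate, relaxed molecules of the two sides at ωB97M-V/def2-TZVP//B3LYP-D3(BJ)/def2-SVP in the gas phase turned out 17.8 kcal/mol too high.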